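Let us start with what you can read off the drawing: `c1ccc(C[C@@H:6]2[CH:9]=[CH:4][CH:2]=[CH:1]2)cc1>>c1ccc(C[C:6]2=[CH:9][CH:4]=[CH:2][CH2:1]2)cc1`. What sits on C6? A benzyl group and the hydrogen H6, so this one carbon carries both the substituent and the hydrogen we will follow. What sits next to it? C9 on one side and C1 on the other, two ring carbons that each bear one hydrogen and each begin a double bond: C9 to C4, C1 to C2. You can now trace the diene along C9, C4, C2 and C1, with C6 as the one saturated carbon that closes the loop. The ring as drawn has five carbons, and the phenyl ring stands apart from it beyond a methylene link.

Now look at the right-hand side. Where has H6 gone? It stands on C1, which carries two hydrogens there, and C6 keeps the benzyl group but has no hydrogen of its own. So H6-C1 forms and H6-C6 breaks, between two neighbouring ring carbons. What happens to the double bonds? C6-C9 rises to a double bond and C4-C2 rises to a double bond; C9-C4 drops to a single bond and C2-C1 drops to a single bond. Count them on the right: the ring still holds two double bonds, and the saturated carbon is now C1. The benzyl group is drawn the same on both sides. One molecule goes in and one comes out, with the same atoms, so you are looking at a hydrogen moving along a ring within a single molecule.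

So what does it cost to carry H6 from C6 over to C1? Energies are electronic, at B3LYP-D3(BJ)/def2-SVP; the barrier is counted from the minimum at the reactant end of the path; each number in a solvent rests on single points at the gas-phase geometries and is set against the gas phase; 0.5 kcal/mol or less counts as about the same. For this hydrogen shift the calculation gives a barrier of 24.8 kcal/mol in the gas phase. With the conductor-like model, acetonitrile lowers the barrier by 0.6 kcal/mol; toluene lowers it by 0.3 kcal/mol: the second counts as about the same as in the gas phase. With SMD, acetonitrile lowers the barrier by 1.2 kcal/mol; toluene lowers it by 0.7 kcal/mol. For acetonitrile SMD leaves the barrier 0.6 kcal/mol below the conductor-like model's, the larger of the two gaps between the models. Charges are IAO charges. The named atoms are the ring carbons C6, C9, C4, C2 and C1 and the moving hydrogen H6, and the bonds that change at them are H6-C1, which forms, H6-C6, which breaks, C6-C9 and C4-C2, which rise to double bonds, and C9-C4 and C2-C1, which drop to single bonds. At the transition state the named atoms bear 0.23 e more charge, signs aside, than at the reactant end of the path. Of every 100 steps computed alike whose named atoms bear over 0.10 e more charge, signs aside, at the transition state, acetonitrile in the conductor-like model lowers the barrier in 64, leaves it about the same in 20 and raises it in 16: this step is one of the 64 with the lower barrier; in SMD acetonitrile lowers this step's barrier.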